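The bonds that have to be made and broken stand in `Clc1cccc([C@@H:6]2[CH:11]=[CH:5][CH2:7][CH:3]=[CH:2]2)c1>>Clc1cccc(-[c:6]2[cH:11][cH:5][cH:7][cH:3][cH:2]2)c1.[H][H]`. H6-H7 forms. H6-C6 breaks. C7-H7 breaks. As drawn, from left to right, this step is a loss of dihydrogen from a cyclohexa-1,4-diene to an arene. The reactant has a six-membered carbon ring, closed through C6, C11, C5, C7, C3 and C2, with double bonds drawn at C11-C5 and C3-C2. C6 and C7 stand opposite each other in this ring: C6 is bonded to C11 and C2, and C7 to C5 and C3. C6 carries H6 and a meta-chlorophenyl group, with the chlorine meta to the link between the rings. C7 carries H7 and one further hydrogen. The products are dihydrogen, made up of H6 and H7, and meta-chlorobiphenyl, in which C6 is the ring carbon joined to the chlorophenyl group. In this arene the ring bonds are drawn alike: C6-C11, C6-C2, C5-C7 and C7-C3 gain double-bond character, while C11-C5 and C3-C2 are no longer drawn as localised double bonds. The level is B3LYP-D3(BJ)/def2-SVP throughout, and the kind of energy is electronic; the geometries are those optimised in the gas phase, and a solvent model enters by single-point energies on them; each barrier stands above the reactant at its lowest located minimum. In the gas phase this step's barrier is 45.3 kcal/mol; in a conductor-like polarizable continuum model of toluene it is 45.1 kcal/mol, and the shift is -0.2 kcal/mol. With 117 steps of this class counted, eight of ten shifts lie from -0.3 kcal/mol to -0.1 kcal/mol, around a median of -0.2 kcal/mol; this step, itself counted, lies within that span. As for a further step of this class, take 0.2 kcal/mol off the value in the gas phase, and the result estimates that step's barrier in the conductor-like model of toluene, the margin being 0.1 kcal/mol, the span's greatest distance from the median; no error of a continuum model is in that margin, only the spread of the shift. Put to this step, the rule gives 45.3 kcal/mol less 0.2 kcal/mol, or 45.1 kcal/mol: to the tenth the barrier computed in the conductor-like model of toluene; without the 0.2 kcal/mol of the rule the gap is 0.2 kcal/mol.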